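In `c1cc([C:5]2=[CH:3]CCC[C@H:4]2[N:7]=[N+:2]=[N-:9])co1>>c1cc([C:5]2=[CH:4]CCC[C@@H:3]2[N:9]=[N+:2]=[N-:7])co1`, the bond N9-C3 has to be made and the bond N7-C4 has to be broken. As drawn, from left to right, this step is a [3,3]-sigmatropic shift of an allylic azide (Winstein rearrangement). The two sides of this step are mirror images of one molecule, which a drawing without stereo marks does not show: the step is degenerate. The reactant is a cyclohexene: a six-membered carbocycle holds C3, C4, C5 and three methylene groups, and the methylene chain links C3 to C4. C5 stands between these two atoms, double-bonded to C3 and single-bonded to C4, and it bears a furan ring, joined through a carbon that has no bond to the ring oxygen. C3 is an alkene carbon with one hydrogen. C4 is a stereocentre with one hydrogen and the azide group, bonded through N7, with N2 as the central nitrogen carrying the formal positive charge and N9 as the terminal nitrogen carrying the formal negative charge. In the product the azide group stands on C3, bonded through N9, and N7 is the terminal nitrogen with the formal negative charge. C4-C5 rises to a double bond and C5-C3 drops to a single bond. C3 is now the stereocentre. Barriers are heights above the reactant at its lowest located minimum; barriers are told in electronic energy, at B3LYP-D3(BJ)/def2-SVP; a solvent model enters by single points alone, on the geometries optimised in the gas phase. This step's barrier is 25.3 kcal/mol in the gas phase and 23.1 kcal/mol in a conductor-like polarizable continuum model of acetonitrile; that makes a shift of -2.2 kcal/mol. Taking the 140 counted steps of the class together, this change of medium moves the barrier by -1.7 kcal/mol in the median; -2.6 kcal/mol to -0.7 kcal/mol covers eight of ten steps; this step is not one of the counted; it lies within that span; this step carries the note above, and most steps with such a note were left out of such counts. When a further step of the class is taken up, the class's rule gives that step's barrier in the conductor-like model of acetonitrile as the one in the gas phase less 1.7 kcal/mol, in most cases within 1.0 kcal/mol, the farthest that the span runs from its median; no error of a continuum model is in that margin, only the spread of the shift; at 1.0 kcal/mol the margin is over half of the median's 1.7 kcal/mol: the rule says which way the barrier shifts rather than how far. This step's barrier by the rule is 25.3 kcal/mol less 1.7 kcal/mol, which is 23.6 kcal/mol, beside 23.1 kcal/mol computed in the conductor-like model of acetonitrile; the two lie 0.5 kcal/mol apart, inside the margin; without the 1.7 kcal/mol of the rule the gap is 2.2 kcal/mol.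

How often such an estimate holds was counted on some computed cases of the class; for further cases it may hold less often.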